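`O=[C:1]=[CH:2]F.CC(C)[CH:6]=[O:7]`

The forecaster reasoned that C1 should be the electrophilic site and that O7 should be the best nucleophile present. The forecaster concluded that C1-O7 should lead and that C2-C6 should lag and stay long. It thought that the fluorine on C2 should sharpen the electrophilic character of C1 and that it should also make C2 a poorer nucleophile. The forecaster judged that this thermal reaction without a catalyst would not be easy, since both pi systems would have to reorganise. It thought that the fluorine should lower that climb somewhat. For the geometry the forecaster pictured C1-O7 as close to a full bond and C2-C6 as a long contact. It judged that the saddle point averaged over both bonds would be central.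

Now we turn to the calculation, and we write the reactants on the board: partner A is `O=[C:1]=[CH:2]F`, which bears C1 and C2, and partner B is `CC(C)[CH:6]=[O:7]`, which bears C6 and O7. Let us take the connectivity slowly. O7 is the oxygen double-bonded to C6, and C6 carries the isopropyl group. C1 carries its own oxygen and is joined to C2, which bears the fluorine. Two new bonds form, C2-C6 and C1-O7. C2-C1 drops to a single bond, and C6-O7 drops to a single bond. The product as drawn carries a four-membered ring, with the fluorine and the isopropyl group on neighbouring ring carbons.

What kind of path do we have? The path has a single stage, and the saddle point on it carries a single imaginary frequency of 326i cm-1. How long are the two forming contacts there? The optimised structure has C2-C6 measuring 2.46 Å at the transition state, against C2-C6 measuring 1.54 Å at the product end of the path. The blind forecast of 2.35 Å for C2-C6 at the transition state came out 0.11 Å too short, which counts as a hit. For the carbon-oxygen contact we read C1-O7 measuring 1.78 Å, against C1-O7 measuring 1.37 Å at the product end of the path. The blind forecast of 1.85 Å for C1-O7 at the transition state came out 0.07 Å too long, which counts as a hit.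

We need a yardstick for the next question, and by bond order is meant the Wiberg bond order in the IAO basis, by charge the IAO charge, at B3LYP-D3(BJ)/def2-SVP. Among the forming bonds the saddle point carries a bond order of 0.22 for C2-C6 at the transition state and a bond order of 0.43 for C1-O7. On the two old bonds we read a bond order of 1.39 for C2-C1 and a bond order of 1.50 for C6-O7. C2-C6 has made 23% of its change in bond order, and C1-O7 has made 37% of its change in bond order. The two forming bonds have made 30% of their change in bond order on average, with a synchronicity of 0.75 at the transition state. The blind forecast that the transition state would be central does not hold: the saddle point is early.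

Which frontier pairing is the narrower one on our board? The gap from the HOMO of partner B to the LUMO of partner A at B3LYP-D3(BJ)/def2-SVP, 4.6 eV, is smaller than the gap from the HOMO of partner A to the LUMO of partner B at B3LYP-D3(BJ)/def2-SVP, 5.9 eV.

Now we come to energies. Energies are given in electronic energy at ωB97M-V/def2-TZVP//B3LYP-D3(BJ)/def2-SVP in the gas phase, unless something else is named, and a barrier is counted from the complex of the two partners. How much does each partner pay to reach the geometry of the saddle point? The electronic distortion energy of partner B at B3LYP-D3(BJ)/def2-SVP in the gas phase, 5.1 kcal/mol, is smaller than that of partner A, 16.5 kcal/mol. We can write the whole balance on the board. The 16.5 kcal/mol of electronic energy to distort partner A, the 5.1 kcal/mol of electronic energy to distort partner B and the electronic interaction energy of -13.6 kcal/mol between them add up to the barrier of 8.0 kcal/mol in electronic energy above the separated molecules at B3LYP-D3(BJ)/def2-SVP in the gas phase. What does a continuum of solvent do to this picture? Going from the gas phase to the SMD (solvation model based on density) continuum model of acetonitrile at B3LYP-D3(BJ)/def2-SVP, in electronic energy, lowers the barrier, counted from the separated molecules, by 1.3 kcal/mol. What does the whole step deliver from end to end? The calculation gives a -40.4 kcal/mol reaction energy in electronic energy between the minima at the two ends of the path at ωB97M-V/def2-TZVP//B3LYP-D3(BJ)/def2-SVP in the gas phase.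

How high is the climb itself? We try several functionals on the same geometries. One of them yields a 12.9 kcal/mol barrier in electronic energy above the complex of the two partners at PBE0-D3(BJ)/def2-SVP//B3LYP-D3(BJ)/def2-SVP in the gas phase. Another yields a 17.9 kcal/mol barrier in electronic energy above the complex of the two partners at ωB97X-D/6-311+G(d,p)//B3LYP-D3(BJ)/def2-SVP in the gas phase. Our reference for this discussion comes to a 16.8 kcal/mol barrier in electronic energy above the complex of the two partners at ωB97M-V/def2-TZVP//B3LYP-D3(BJ)/def2-SVP in the gas phase. The blind forecast of 28.0 kcal/mol for the barrier in electronic energy above the complex of the two partners at ωB97M-V/def2-TZVP//B3LYP-D3(BJ)/def2-SVP in the gas phase came out 11.2 kcal/mol too high.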